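`Fc1c(F)c(F)c([C@H:1]([C:9]#[CH:4])[O:5][CH:8]=[CH2:7])c(F)c1F`

C1 is the busy carbon: it carries a pentafluorophenyl ring, one hydrogen, the alkyne through C9, and the ether oxygen O5. C9 is joined by a triple bond to C4, a terminal carbon with one hydrogen and no other group. On the other side of O5 stands a vinyl group, with C8 carrying one hydrogen and C7 as a bare methylene end. The reaction as drawn is `Fc1c(F)c(F)c([C@H:1]([C:9]#[CH:4])[O:5][CH:8]=[CH2:7])c(F)c1F>>Fc1c(F)c(F)c([CH:1]=[C:9]=[CH:4][CH2:7][CH:8]=[O:5])c(F)c1F`.

Reading across the arrow, C7-C4 forms and O5-C1 breaks. C8-O5 rises to a double bond and C7-C8 drops to a single bond, giving an aldehyde. C1-C9 rises to a double bond and C9-C4 drops from triple to double, giving the allene. As drawn, from left to right, this step is a propargyl Claisen-type [3,3]-sigmatropic rearrangement to an allene. In the computed transition state, the group on the carbon losing its bond to oxygen is pseudo-axial: seen along the breaking bond, it lies nearer than that carbon's hydrogen to the carbon beyond the oxygen; the pseudo-equatorial arrangement was not computed, so this barrier is that of the pseudo-axial arrangement alone and is not shown to be the reaction's lowest.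

The forecaster reasoned that C1 would develop some positive character as it loses oxygen. An aryl group would normally ease the barrier by spreading that charge. The forecaster judged that the heavily fluorinated ring would give weaker help, but that conjugation with the forming allene should remain. The bare ends at C4 and C7 should carry no penalty at the forming bond. The forecaster expected a barrier close to that of a plain aliphatic version, brought down a little by the aryl group.

For the overall energy, the forecaster reasoned that trading a carbon-oxygen single bond and a carbon-carbon double bond for a carbonyl double bond and a carbon-carbon single bond should pay strongly. It expected the move from alkyne to allene to cost something, and that conjugation with the fluorinated ring should win part of it back. On balance it expected a step clearly downhill.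

How high is the climb, then? The level is ωB97M-V/def2-TZVP//B3LYP-D3(BJ)/def2-SVP in the gas phase, the energies are given in electronic energy and a barrier is counted from the reactant at its lowest located minimum, unless something else is named. The calculation gives a barrier of 30.8 kcal/mol at ωB97M-V/def2-TZVP//B3LYP-D3(BJ)/def2-SVP in the gas phase, in electronic energy, above the reactant at its lowest located minimum. The blind forecast of 29.0 kcal/mol for the barrier in electronic energy above the reactant at its lowest located minimum at ωB97M-V/def2-TZVP//B3LYP-D3(BJ)/def2-SVP in the gas phase was 1.8 kcal/mol too low, which counts as a hit.

The same saddle point can be quoted in other currencies. Next in line comes a barrier of 28.9 kcal/mol at ωB97M-V/def2-TZVP//B3LYP-D3(BJ)/def2-SVP in the gas phase, in electronic energy with zero-point energy, above the reactant at its lowest located minimum. After that stands a barrier of 28.8 kcal/mol at ωB97M-V/def2-TZVP//B3LYP-D3(BJ)/def2-SVP in the gas phase, in enthalpy, above the reactant at its lowest located minimum.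

The free energy of activation is the free-energy difference between the saddle point and the starting minimum, the quantity that governs the rate of a step. For this rearrangement the calculation arrives at a barrier of 28.7 kcal/mol at ωB97M-V/def2-TZVP//B3LYP-D3(BJ)/def2-SVP in the gas phase, in free energy (harmonic, 1 atm), above the reactant at its lowest located minimum. Grimme's handling of the low modes gives a barrier of 28.9 kcal/mol at ωB97M-V/def2-TZVP//B3LYP-D3(BJ)/def2-SVP in the gas phase, in free energy (low modes after Grimme, 1 atm), above the reactant at its lowest located minimum. The other standard state appears in a barrier of 28.7 kcal/mol at ωB97M-V/def2-TZVP//B3LYP-D3(BJ)/def2-SVP in the gas phase, in free energy (harmonic, 1 M), above the reactant at its lowest located minimum. With both changes in place, the step shows a barrier of 28.9 kcal/mol at ωB97M-V/def2-TZVP//B3LYP-D3(BJ)/def2-SVP in the gas phase, in free energy (low modes after Grimme, 1 M), above the reactant at its lowest located minimum.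

Now to where the step leads. The path ends with a -27.2 kcal/mol reaction energy at ωB97M-V/def2-TZVP//B3LYP-D3(BJ)/def2-SVP in the gas phase, in electronic energy, between the minima at the two ends of the path. Beside it stands a -30.7 kcal/mol reaction energy at B3LYP-D3(BJ)/def2-SVP in the gas phase, in electronic energy, between the minima at the two ends of the path. The step also comes with a -26.3 kcal/mol reaction energy at ωB97M-V/def2-TZVP//B3LYP-D3(BJ)/def2-SVP in the gas phase, in electronic energy, between the reactant and the product, each at its lowest located minimum. The blind forecast of -14.0 kcal/mol for the reaction energy in electronic energy between the reactant and the product, each at its lowest located minimum at ωB97M-V/def2-TZVP//B3LYP-D3(BJ)/def2-SVP in the gas phase was 12.3 kcal/mol too high.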